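`CO[C:1]1=[CH:6][CH:8]=[CH:3][C@@H:9]1[SiH3:7]>>CO[C:1]1([SiH3:7])[CH:6]=[CH:8][CH:3]=[CH:9]1` and `COc1cccc([C:1]2=[CH:6][CH:8]=[CH:3][C@@H:9]2[SiH3:7])c1>>COc1cccc([C:1]2([SiH3:7])[CH:6]=[CH:8][CH:3]=[CH:9]2)c1`.

Each of the two reactions drawn here, read from left to right, is a [1,5]-sigmatropic shift of a silyl group around a cyclopentadiene ring.

Same in both: a five-membered carbon ring with two double bonds and a silyl group on its one saturated ring carbon. Going round the ring: C1, C6, C8, C3, C9, back to C1. In both reactants C1-C6 and C8-C3 are drawn double, and C9 carries the silyl group and one hydrogen. Same bond changes in both as well: Si7-C9 breaks and Si7-C1 forms, so the silyl group passes from C9 to its ring neighbour C1. Around the ring, C1-C6 and C8-C3 each drop to a single bond, while C6-C8 and C9-C3 each rise to a double bond.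

The one thing changed is the group on C1, and C1 is itself a reacting atom, the carbon that takes up the silyl group. In the methoxy member, the methoxy oxygen is bonded straight to C1. In the 3-methoxyphenyl member, C1 carries a benzene ring through one of its carbons, and the methoxy group sits further off, meta to that link. Products: again cyclopentadienes, with C1 now the saturated ring carbon, bearing both the silyl group and the varied group, and C9 a ring carbon with its one hydrogen.

The zero of both barriers is the reactant at its lowest located minimum; each structure is the one optimised in the gas phase, with the solvent model added by a single-point calculation; the numbers compared are electronic energies at B3LYP-D3(BJ)/def2-SVP; no lower barrier is named where the two lie within 1.0 kcal/mol.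

In the gas phase, the methoxy member has a barrier of 20.9 kcal/mol and the 3-methoxyphenyl member one of 17.0 kcal/mol, a gap of 3.9 kcal/mol with the 3-methoxyphenyl member as the lower.

The methoxy member's barrier stands at 20.9 kcal/mol and the 3-methoxyphenyl member's at 17.0 kcal/mol in a conductor-like polarizable continuum model of acetonitrile: the 3-methoxyphenyl member has the lower barrier, by 3.9 kcal/mol.

Between the gas phase and the conductor-like model of acetonitrile the two barriers move by 0.0 kcal/mol (the methoxy member) and 0.0 kcal/mol (the 3-methoxyphenyl member); the gap, the 3-methoxyphenyl member's barrier less the methoxy member's, stays at -3.9 kcal/mol: unchanged to the tenth.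

With 132 pairs of 107 reactions of this class counted, a gap moves by 0.2 kcal/mol in the median where a barrier moves by 0.1 kcal/mol (sizes alone), and by 0.5 kcal/mol or less in eight pairs of ten; of the 98 pairs whose gap is called in the gas phase, the order in the conductor-like model of acetonitrile is the same in 95, the reverse in none and too close to call in 3; this pair is one of those counted.

With a further pair of the class in view, what the gap is in the gas phase serves as the estimate in the conductor-like model of acetonitrile, and eight of ten stay within 0.5 kcal/mol of that; a barrier's own median move, 0.1 kcal/mol, does not exceed a gap's 0.2 kcal/mol; what is counted is what the change of medium does to a pair's gap, not the error of the continuum model.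

Here the gap moves by 0.0 kcal/mol, which is within the allowance of 0.5 kcal/mol; the order of the two holds, with the 3-methoxyphenyl member the lower in the gas phase as in the conductor-like model of acetonitrile.

How often such an estimate holds was counted on some computed cases of the class; for further cases it may hold less often.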